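`C[N-:7][N+:3]#[C:6]C(F)(F)F.C[CH:8]=[CH2:2]>>C[N:7]1[N:3]=[C:6](C(F)(F)F)[CH2:2][C@@H:8]1C`

`C[N-:7][N+:3]#[C:6]C(F)(F)F.CC(=O)N[CH:8]=[CH2:2]>>CC(=O)N[C@@H:8]1[N:7](C)[N:3]=[C:6](C(F)(F)F)[CH2:2]1`

One class holds both reactions shown: taken from left to right as drawn, either one is a 1,3-dipolar cycloaddition of a nitrile imine to an alkene.

The methyl member and the acetamido member share one left-hand partner, the nitrile imine: a chain of C6, N3 and N7, with a triple bond between C6 and N3, a single bond between N3 and N7, a formal positive charge on N3 and a formal negative charge on N7. C6 carries a trifluoromethyl group and N7 a methyl group. The other partner on the left-hand side is an alkene with a double bond between C8 and C2, and C2 is a terminal methylene. The right-hand side of each reaction is one neutral molecule with a ring of five atoms: N7, N3, C6, C2 and C8. It has two bonds that the left-hand side lacks: C6-C2 and N7-C8. No link between two atoms is gone: C2-C8 drops to a single bond, and C6-N3 is a double bond where the left-hand side has a triple bond. The formal charges on N3 and N7 are gone. The one changed group stands on C8: a methyl group in the methyl member, an acetamido group joined through its nitrogen in the acetamido member. On the left-hand side it sits on the alkene carbon C8; on the right-hand side it sits on the ring carbon C8, which is bonded to N7 and C2.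

In the solvent model no structure is relaxed again: reactants and products stand as optimised in the gas phase; the four reaction energies are electronic energies, computed at B3LYP-D3(BJ)/def2-SVP; lower means further towards the negative; at 1.0 kcal/mol or less apart, two reaction energies are too close to call; right-hand side less left-hand side, taken between the separate, relaxed molecules of the two sides: that is either member's reaction energy.

Taken in the gas phase, the reaction energy is -71.5 kcal/mol in the methyl member's case and -69.8 kcal/mol in the acetamido member's: the methyl member is lower in reaction energy by 1.7 kcal/mol.

The reaction energies in a conductor-like polarizable continuum model of acetonitrile are -71.4 kcal/mol (the methyl member) and -68.6 kcal/mol (the acetamido member); the difference comes to 2.8 kcal/mol, and the lower value belongs to the methyl member.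

Subtracting the methyl member's reaction energy from the acetamido member's gives the energy of a formal exchange: the acetamido member's reaction forwards, the methyl member's backwards.

The step from the gas phase to the conductor-like model of acetonitrile changes the reaction energy of the methyl member by +0.1 kcal/mol and that of the acetamido member by +1.2 kcal/mol; the difference between the two changes by 1.1 kcal/mol, from +1.7 kcal/mol to +2.8 kcal/mol.

The count for this class covers 178 pairs built from 213 reactions: this change of medium shifts a reaction energy by 1.2 kcal/mol and the difference within a pair by 0.7 kcal/mol, median sizes; in eight pairs out of ten the difference changes by at most 1.2 kcal/mol; a lower member is named in the gas phase in 123 pairs; in the conductor-like model of acetonitrile that member stays lower in 109, gives way in none, and the call is too close in 14; the pairs counted for the class include this pair.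

If a pair is a new one of this class, carry the difference in the gas phase over unchanged; eight times out of ten the difference in the conductor-like model of acetonitrile lies within 1.2 kcal/mol of that; the lower member stays the lower in 109 of 123 pairs that can be ranked; one reaction energy alone shifts by 1.2 kcal/mol in the median, more than the 0.7 kcal/mol of a difference but short of double; what is measured is the change of medium, not the error of the continuum model.

Held against that rule, this pair's difference changes by 1.1 kcal/mol, within the rule's 1.2 kcal/mol; and the methyl member keeps the lower reaction energy from the gas phase to the conductor-like model of acetonitrile.

How often such an estimate holds was counted on some computed cases of the class; for further cases it may hold less often.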